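`CCO[C:8](=[CH2:3])[CH2:2][O:6][S@:4](=O)c1ccccc1`

Let us start from the bonds at stake, C3-S4 and C2-O6, in the step on the board: `CCO[C:8](=[CH2:3])[CH2:2][O:6][S@:4](=O)c1ccccc1>>CCO[C:8]([CH2:3][S:4](=O)(c1ccccc1)=[O:6])=[CH2:2]`. C3-S4 forms and C2-O6 breaks. In the same step, C3-C8 drops to a single bond, C8-C2 rises to a double bond, and O6-S4 gains double-bond character. As drawn, from left to right, this step is a [2,3] rearrangement of an allyl sulfinate to an allyl sulfone.

Now the groups around these atoms. C8 carries the ethoxy group, and C3 is the methylene end of its double bond. C2 carries O6, and the sulfur S4 holds O6, a phenyl group and a second oxygen. For our vocabulary, by bond order is meant the Wiberg bond order in the IAO basis, by charge the IAO charge, at B3LYP-D3(BJ)/def2-SVP.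

What does the saddle point look like? The optimised structure has a single imaginary frequency of 303i cm-1, and its reacting atoms form a ring of five atoms. How long are the two bonds there? We read lengths of 2.58 Å for C3-S4 and 2.12 Å for C2-O6 at the transition state. As yardsticks, the ends of the path offer C2-O6 at 1.43 Å at the reactant end of the path and C3-S4 at 1.84 Å at the product end of the path.

Which of the two bonds has come further? C3-S4 stands at 25% of its change in bond order at the transition state, while C2-O6 stands at 64% of its change in bond order. And in what sequence do they change? Along the path C2-O6 changes before C3-S4. Where between reactant and product are we? On average the two forming and breaking bonds stand at 45% of their change in bond order at the transition state, and the transition state is central. Is there any stop on the way? The path has a single stage.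

As C2-O6 breaks, what happens to the charge on the oxygen and the sulfur? O6 goes from a charge of -0.56 e on O6 at the reactant end of the path to a charge of -0.75 e on O6 at the transition state. S4 goes from a charge of 1.23 e on S4 at the reactant end of the path to a charge of 1.43 e on S4 at the transition state.

Now the energy: what follows is electronic energy at ωB97M-V/def2-TZVP on geometries from B3LYP-D3(BJ)/def2-SVP in the gas phase, with each barrier counted from the reactant at its lowest located minimum, wherever nothing else is named. How high is the climb? The calculation gives a barrier of 43.5 kcal/mol at ωB97M-V/def2-TZVP//B3LYP-D3(BJ)/def2-SVP in the gas phase, in electronic energy, above the reactant at its lowest located minimum. And where does the step end? It closes with a reaction energy of -11.1 kcal/mol at ωB97M-V/def2-TZVP//B3LYP-D3(BJ)/def2-SVP in the gas phase, in electronic energy, between the reactant and the product, each at its lowest located minimum.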